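`CC(C)(C)O[C:4]1=[CH:2][C@H:1](C)[N:8]=[N:6][CH2:3]1>>CC(C)(C)O[C:4](/[CH:2]=[CH:1]\C)=[CH2:3].[N:6]#[N:8]`

`C[C@@H:1]1[CH:2]=[C:4](C(=O)C(F)(F)F)[CH2:3][N:6]=[N:8]1>>C/[CH:1]=[CH:2]\[C:4](C(=O)C(F)(F)F)=[CH2:3].[N:6]#[N:8]`

Each of the two reactions drawn here, read from left to right, is a retro-Diels-Alder loss of dinitrogen from a 3,6-dihydropyridazine to a diene.

Both the tert-butoxy member and the trifluoroacetyl member start from the same skeleton: a six-membered ring of four carbons and two adjacent nitrogens, with a nitrogen-nitrogen double bond and one carbon-carbon double bond. Around the ring the atoms run C1, C2, C4, C3, N6, N8. C1 carries a methyl group and a hydrogen, C2 carries a hydrogen, C3 carries two hydrogens, and C2 and C4 share the carbon-carbon double bond. In both members the same two bonds break, C1-N8 and C3-N6, and no bond forms between atoms that were apart. C1-C2 rises to a double bond, C4-C3 rises to a double bond, C2-C4 drops to a single bond, and N6-N8 rises to a triple bond. The one change between the members is the group on C4: the tert-butoxy group is bonded there through its oxygen, the trifluoroacetyl group through its carbonyl carbon. C4 belongs to neither breaking bond; it stands next to C3, an atom of a breaking bond, and C2 lies between it and C1. The products are dinitrogen and an open-chain diene, with a methylene end at C3, a methyl group on C1 and the varied group on C4.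

The two barriers have the same kind of zero: the reactant at its lowest located minimum; the level B3LYP-D3(BJ)/def2-SVP and the gas phase apply to every barrier here; at 1.0 kcal/mol or less a gap counts as too close to call; one set of geometries, from B3LYP-D3(BJ)/def2-SVP, serves both kinds of energy, and the harmonic frequencies come from there too; a free energy here means 298.15 K and an ideal gas at 1 atm for every molecule.

For the tert-butoxy member the barrier in electronic energy is 13.6 kcal/mol, for the trifluoroacetyl member it is 12.0 kcal/mol; the gap is 1.6 kcal/mol, and the lower barrier is the trifluoroacetyl member's.

The tert-butoxy member's barrier stands at 11.1 kcal/mol and the trifluoroacetyl member's at 10.3 kcal/mol in free energy; the gap, 0.8 kcal/mol, is too close to call.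

The barriers move by -2.5 kcal/mol for the tert-butoxy member and by -1.7 kcal/mol for the trifluoroacetyl member between electronic energy and free energy; taken as the trifluoroacetyl member's barrier less the tert-butoxy member's, the gap is -1.6 kcal/mol in electronic energy and -0.8 kcal/mol in free energy, a move of 0.8 kcal/mol.

Over 315 counted pairs, made of 253 reactions of this class, 1.8 kcal/mol is the median size of a barrier's move and 0.4 kcal/mol that of a gap's; eight of ten gaps move by 0.7 kcal/mol or less; 144 of the pairs have a gap that is called in electronic energy: in free energy the order is kept in 120 of these, turned round in none and too close to call in 24; the count takes in this pair too.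

Should a further pair of this class come up, the gap in free energy is estimated as the gap in electronic energy, plus or minus 0.7 kcal/mol in eight cases of ten; the barriers themselves move at least twice as far: 1.8 kcal/mol in the median against 0.4 kcal/mol; how true the harmonic treatment is lies outside these numbers.

With 0.8 kcal/mol, the move of this pair's gap lies beyond the allowance of 0.7 kcal/mol; the pair's order, called in electronic energy, comes too close to call in free energy.

How often such an estimate holds was counted on some computed cases of the class; for further cases it may hold less often.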